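Note to self: this one is about what "the barrier" means, so keep the numbers apart.

As drawn: `FC(F)(F)/[CH:1]=[CH:6]/[CH:7]=[CH:2]/COC[CH:3]=[CH2:4]>>FC(F)(F)[C@@H:1]1[CH2:4][C@H:3]2COC[C@@H:2]2[CH:7]=[CH:6]1`. The trifluoromethyl group sits on C1. C2, at the other end of the two conjugated double bonds, carries the tether: a methylene, an oxygen, a second methylene, and then C3. C4 is the methylene end of the terminal double bond. Two bonds form, C2-C3 and C1-C4. C7-C6 rises to a double bond. C2-C7, C6-C1 and C3-C4 each drop to a single bond. The product as drawn has a six-membered carbon ring fused to a five-membered ring that holds the oxygen. As drawn, from left to right, this step is an intramolecular Diels-Alder reaction. The ring fusion at the saddle point is trans.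

How high is this saddle point, and how many numbers can one barrier carry? Here the level is ωB97M-V/def2-TZVP//B3LYP-D3(BJ)/def2-SVP in the gas phase, energies are told in electronic energy and a barrier is measured from the reactant at its lowest located minimum, save where something else is named. For the bare electronic energy, the calculation gives a barrier of 26.4 kcal/mol above the reactant at its lowest located minimum, in electronic energy at ωB97M-V/def2-TZVP//B3LYP-D3(BJ)/def2-SVP in the gas phase.

Now the kinds of energy, one at a time. Zero-point energy is the vibrational energy a molecule keeps even in its lowest vibrational state. Counting it, the step shows a barrier of 27.2 kcal/mol above the reactant at its lowest located minimum, in electronic energy with zero-point energy at ωB97M-V/def2-TZVP//B3LYP-D3(BJ)/def2-SVP in the gas phase. Going from electronic energy to electronic energy with zero-point energy at B3LYP-D3(BJ)/def2-SVP in the gas phase moves the barrier, counted from the reactant at its lowest located minimum, by 0.8 kcal/mol: the two values count as about the same.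

Enthalpy comes next, with a barrier of 26.0 kcal/mol above the reactant at its lowest located minimum, in enthalpy at ωB97M-V/def2-TZVP//B3LYP-D3(BJ)/def2-SVP in the gas phase. Going from electronic energy to enthalpy at B3LYP-D3(BJ)/def2-SVP in the gas phase moves the barrier, counted from the reactant at its lowest located minimum, by 0.4 kcal/mol: the two values count as about the same.

Free energy is the next stop, where the saddle point stands at a barrier of 30.0 kcal/mol above the reactant at its lowest located minimum, in free energy (harmonic, 1 atm) at ωB97M-V/def2-TZVP//B3LYP-D3(BJ)/def2-SVP in the gas phase. Going from electronic energy to free energy (harmonic, 1 atm) at B3LYP-D3(BJ)/def2-SVP in the gas phase raises the barrier, counted from the reactant at its lowest located minimum, by 3.6 kcal/mol. Treating the low modes after Grimme, the step has a barrier of 29.0 kcal/mol above the reactant at its lowest located minimum, in free energy (low modes after Grimme, 1 atm) at ωB97M-V/def2-TZVP//B3LYP-D3(BJ)/def2-SVP in the gas phase. Going from electronic energy to free energy (low modes after Grimme, 1 atm) at B3LYP-D3(BJ)/def2-SVP in the gas phase raises the barrier, counted from the reactant at its lowest located minimum, by 2.6 kcal/mol.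

What about the standard state? The harmonic treatment comes to a barrier of 30.0 kcal/mol above the reactant at its lowest located minimum, in free energy (harmonic, 1 M) at ωB97M-V/def2-TZVP//B3LYP-D3(BJ)/def2-SVP in the gas phase. The Grimme treatment comes to a barrier of 29.0 kcal/mol above the reactant at its lowest located minimum, in free energy (low modes after Grimme, 1 M) at ωB97M-V/def2-TZVP//B3LYP-D3(BJ)/def2-SVP in the gas phase.

Second question: what do other levels say about the same geometries? Level after level on the same structures (the saddle point and the minima on both sides, from B3LYP-D3(BJ)/def2-SVP), the barrier in electronic energy above the reactant at its lowest located minimum in the gas phase reads 22.0 kcal/mol at B3LYP-D3(BJ)/def2-SVP, 26.4 kcal/mol at M06-2X/def2-TZVP, 20.0 kcal/mol at PBE0-D3(BJ)/def2-SVP, 27.6 kcal/mol at ωB97X-D/def2-TZVP and 26.4 kcal/mol at ωB97M-V/def2-TZVP. Three comparisons with the functional of the geometry are worth writing down. One: with B3LYP-D3(BJ)/def2-SVP as the reference, M06-2X/def2-TZVP//B3LYP-D3(BJ)/def2-SVP gives a barrier, counted from the reactant at its lowest located minimum, that is 4.4 kcal/mol higher, in electronic energy in the gas phase. Two: with B3LYP-D3(BJ)/def2-SVP as the reference, PBE0-D3(BJ)/def2-SVP//B3LYP-D3(BJ)/def2-SVP gives a barrier, counted from the reactant at its lowest located minimum, that is 2.0 kcal/mol lower, in electronic energy in the gas phase. Three: with B3LYP-D3(BJ)/def2-SVP as the reference, ωB97X-D/def2-TZVP//B3LYP-D3(BJ)/def2-SVP gives a barrier, counted from the reactant at its lowest located minimum, that is 5.6 kcal/mol higher, in electronic energy in the gas phase.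

Where does the step lead? The step shows a -37.9 kcal/mol reaction energy between the minima at the two ends of the path, in electronic energy at B3LYP-D3(BJ)/def2-SVP in the gas phase. The path ends with a -41.0 kcal/mol reaction energy between the minima at the two ends of the path, in electronic energy at ωB97M-V/def2-TZVP//B3LYP-D3(BJ)/def2-SVP in the gas phase.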